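`C/[N:3]=[CH:4]\[C:1](C)(O)[OH:5]`

Let me read the drawing. C1 carries a methyl group and two hydroxyl groups, and O5 is the oxygen of one of them. C1 is joined to C4. C4 carries one hydrogen and a double bond to N3. N3 carries a methyl group. Here is the step as drawn: `C/[N:3]=[CH:4]\[C:1](C)(O)[OH:5]>>C[N:3]1[C@H:4]([OH:5])[C@@:1]1(C)O`. The right side holds a three-membered ring of C1, C4 and N3. C4 now carries O5. I list the changes. C1-N3 forms. C4-O5 forms. C1-O5 breaks. C4-N3 drops to a single bond. So O5 moves from C1 to C4, and N3 closes onto C1. The reacting atoms form a ring of four atoms at the transition state. That is my map.

Next, what one would expect from these structures alone. The forecaster reasoned that O5 would slide across and bridge C1 and C4. It expected the C4-O5 contact to develop before C1-N3. The forecaster pictured N3 swinging in to close the ring only once that bridge stood. That would make two stages through one transition state, a migration and then a ring closure. The barrier should be high, with no catalyst to relay protons. The forecaster judged that a bridged, partly closed geometry would put the transition state late.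

Now I walk the path. The level is B3LYP-D3(BJ)/def2-SVP in the gas phase and the energies are given in electronic energy, unless something else is named; a barrier is counted from the minimum at the reactant end of the path. By bond order is meant the Wiberg bond order in the IAO basis. The atoms to watch are O5 and N3. At 1% of the stretch of the path in which the bonds change the electronic energy at B3LYP-D3(BJ)/def2-SVP in the gas phase is 22.1 kcal/mol above the minimum at the reactant end of the path, with C1-N3 at 2.51 Å (bond order 0.05), C4-O5 at 2.17 Å (0.06), C1-O5 at 1.58 Å (0.83).

Where does the transition state lie? The transition state lies at 41% of the stretch of the path in which the bonds change. The blind forecast that the transition state would be late does not hold: judged by how far the bond changes have come at the transition state, 48% on average (under 40% early, over 60% late), the transition state is central; the per cent of the stretch says where it lies on the way, which is another measure.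

How high does it stand? The calculation puts it at a 74.9 kcal/mol barrier in electronic energy above the minimum at the reactant end of the path at ωB97M-V/def2-TZVP//B3LYP-D3(BJ)/def2-SVP in the gas phase. The path itself has a 71.9 kcal/mol barrier in electronic energy above the minimum at the reactant end of the path at B3LYP-D3(BJ)/def2-SVP in the gas phase. The blind forecast of 47.0 kcal/mol for the barrier in electronic energy above the minimum at the reactant end of the path at B3LYP-D3(BJ)/def2-SVP in the gas phase came out 24.9 kcal/mol too low.

Do the bonds change together or one after the other? Along the path C1-O5 changes before C1-N3. The blind forecast that the path would run in two stages does not hold: along the path the bonds change in one stage. As for the two new bonds, the forecast that C4-O5 would change before C1-N3 along the path has the numbers leaning its way: near the end of the stretch they put C4-O5 ahead, though not by enough on every measure for a firm call.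

I turn to C1 and N3 once more. At 98% of the stretch of the path in which the bonds change the electronic energy at B3LYP-D3(BJ)/def2-SVP in the gas phase is 30.5 kcal/mol above the minimum at the reactant end of the path, with C1-N3 at 1.68 Å (bond order 0.81), C4-O5 at 1.38 Å (0.99), C1-O5 at 2.43 Å (0.02). The point at 98% of that stretch is not the path's end: its energy stands 16.5 kcal/mol above the minimum at the product end of the path. I note a reaction energy in electronic energy between the minima at the two ends of the path at B3LYP-D3(BJ)/def2-SVP in the gas phase that comes to 14.0 kcal/mol.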